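`CCc1ccc[n:2][c:7]1[N:3]=[N+:1]=[N-:5]>>CCc1ccc[n:2]2[c:7]1[n:3][n:1][n:5]2`

`FC(F)(F)c1ccc[n:2][c:7]1[N:3]=[N+:1]=[N-:5]>>FC(F)(F)c1ccc[n:2]2[n:5][n:1][n:3][c:7]12`

The two reactions shown share their class: either one, taken from left to right as drawn, is an azide-tetrazole ring closure.

The single change between the two reactions is one group on the pyridine ring: an ethyl group in the ethyl member, a trifluoromethyl group in the trifluoromethyl member. On the left-hand side of each reaction stands an azidopyridine. Its ring nitrogen N2 is bonded to C7, and C7 bears the azide chain through N3, with N1 as the middle atom of the chain and N5 at its end. N1 carries a formal positive charge and N5 a formal negative one. On the right-hand side stands the fused tetrazole. The new bond is N2-N5, between the ring nitrogen and the end of the chain, and no link between two atoms is gone. The formal charges on N1 and N5 are absent from the right-hand side. The product has a second ring of five atoms, four nitrogens and one carbon, fused to the six-membered ring. On both sides the changed group stands on the ring carbon bonded to C7. That places it next to C7, whose bond to N3 changes, and further off from N2 and N5, the atoms of the new bond.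

Reactants and products keep the structures optimised at B3LYP-D3(BJ)/def2-SVP, at whichever level their energy is computed; two reaction energies within 1.0 kcal/mol of each other are too close to call; otherwise the more negative one is named as the lower; both reaction energies are defined alike: the difference between the reactant and the product, each at its lowest located minimum, with the left-hand side subtracted; neither the kind of energy nor the medium changes: each number is an electronic reaction energy in the gas phase.

The ethyl member has a reaction energy of 0.2 kcal/mol at B3LYP/def2-SVP, the trifluoromethyl member one of 2.9 kcal/mol: a difference of 2.7 kcal/mol, and the ethyl member lies lower.

At B3LYP-D3(BJ)/def2-SVP the reaction energy of the ethyl member is -0.3 kcal/mol and that of the trifluoromethyl member 2.4 kcal/mol; the difference comes to 2.7 kcal/mol, and the lower value belongs to the ethyl member.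

The difference, the trifluoromethyl member's reaction energy less the ethyl member's, is itself a reaction energy: that of a formal exchange, the trifluoromethyl member's reaction run forwards and the ethyl member's run backwards.

The step from B3LYP/def2-SVP to B3LYP-D3(BJ)/def2-SVP changes the reaction energy of the ethyl member by -0.5 kcal/mol and that of the trifluoromethyl member by -0.5 kcal/mol; the difference is +2.7 kcal/mol both times: unchanged to the tenth.

From 391 reactions of this class 447 pairs were formed and counted: this change of level shifts a reaction energy by 0.7 kcal/mol and the difference within a pair by 0.1 kcal/mol, median sizes; in eight pairs out of ten the difference changes by at most 0.1 kcal/mol; a lower member is named at B3LYP/def2-SVP in 166 pairs; at B3LYP-D3(BJ)/def2-SVP that member stays lower in 159, gives way in none, and the call is too close in 7; this pair was itself counted for the class.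

If a pair is a new one of this class, the difference at B3LYP/def2-SVP is kept as the estimate at B3LYP-D3(BJ)/def2-SVP, with 0.1 kcal/mol either way covering eight cases out of ten; in 159 of the 166 ranked pairs the lower member stays the same; a difference changes by 0.1 kcal/mol in the median, a reaction energy on its own shifts by 0.7 kcal/mol: at least twice as much; the counts compare one setting with the other and give no verdict on either level.

The rule holds exactly here: the difference is the same to the tenth at both settings; at B3LYP/def2-SVP as at B3LYP-D3(BJ)/def2-SVP, the lower reaction energy belongs to the ethyl member.

How often such an estimate holds was counted on some computed cases of the class; for further cases it may hold less often.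

With the geometries unchanged, a better level, ωB97M-V/def2-TZVP, gives reaction energies of -6.1 kcal/mol for the ethyl member and -3.3 kcal/mol for the trifluoromethyl member. In electronic energy the step for the trifluoromethyl member is therefore downhill, not uphill.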